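Bonds to make and bonds to break, from the drawn scheme: `CC1(C)Oc2ccc(C#N)cc2[C@@H](Nn2ccccc2=O)[C@]1(C)[OH:3].Cn1cc[n+:4]([C:2](C)=O)c1.CC(C)C(=O)[O-:8]>>CC1(C)Oc2ccc(C#N)cc2[C@@H](Nn2ccccc2=O)[C@]1(C)[O:3][C:2](C)=O.CC(C)C(=O)[OH:8].Cn1cc[n:4]c1`. O3-C2 and H3-O8 form, and C2-N4 and O3-H3 break. The change drawn is an acyl transfer from an acyl imidazolium ion to an alcohol, with a carboxylate taking the proton.

Now the groups around those atoms. C2 is the carbonyl carbon of the acetyl group, and in the acetyl methylimidazolium it is bonded to N4, the ring nitrogen that carries the formal positive charge. O3 is the hydroxyl oxygen of the substrate, on a ring carbon that also bears a methyl group. One neighbour of that ring carbon bears two methyl groups; the other bears a hydrogen and a nitrogen substituent. H3 is the hydroxyl hydrogen. O8 is an oxygen of the isobutyrate, which carries the formal negative charge. In the products, O3 bears the acetyl group, the former H3 sits on O8 of a carboxylic acid, and N4 is a neutral ring nitrogen.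

That leaves three things open. At the saddle point, how close is O3 to C2, and how much of C2-N4 remains? Where is H3, on O3 or on O8? And what does the step cost?

The transition state has O3-C2 at 1.86 Å and H3-O8 at 1.06 Å and C2-N4 at 1.55 Å and O3-H3 at 1.45 Å at the saddle. The breaking bonds compare with C2-N4 at 1.46 Å in the path's first minimum and O3-H3 measuring 0.99 Å at the start of the path. The forming bonds compare with O3-C2 at 1.37 Å at the end of the path and H3-O8 measuring 0.98 Å at the end of the path.

For the state of each bond, GFN2-xTB yielded the Wiberg bond orders. Around C2 the computation yields an O3-C2 bond order of 0.44 at the transition state beside a C2-N4 bond order of 0.77. Around H3 it has an H3-O8 bond order of 0.65 beside an O3-H3 bond order of 0.17.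

What does this arrangement cost? For the energies, the measure is gas-phase electronic energy, from the reactant-side minimum; at the start of the path the molecules form one complex. Both geometries and energies were taken from OrbMol v2, which is a neural network potential. The potential was built to copy ωB97M-V with def2-TZVPD. A small network taught on like steps at the potential's target DFT level adjusted the electronic energies and left the geometries unchanged. The computation returns a 17.2 kcal/mol barrier for this step. And where do the products come out? The balance of the step is a -7.5 kcal/mol reaction energy, between the minima at either end, with the products together as one complex. A single arrangement and conformer of the partners was followed, and a lower one is not ruled out. Zero-point energy is not part of the electronic energies, and a hydrogen moves in this step. The path ends with the imidazole off the carbon, and a shallow adduct in between cannot be ruled out at the reference level.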